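The bonds to make in `CCS/[CH:5]=[CH:3]/[CH:4]=[CH2:2].FC[CH:7]=[O:8]>>CCS[C@@H:5]1[CH:3]=[CH:4][CH2:2][C@@H:7](CF)[O:8]1` are C2-C7 and C5-O8. What else has to change? Read the two sides of the arrow and you can list it yourself: C7-O8 drops to a single bond, C2-C4 drops to a single bond, C3-C5 drops to a single bond, and C4-C3 rises to a double bond. As drawn, from left to right, this step is a hetero-Diels-Alder reaction of a diene with a heterodienophile.

Where do the substituents end up? Follow the labels. C5 carries the ethylthio group in the diene `[CH2:2]=[CH:4]/[CH:3]=[CH:5]/SCC`, and it still carries that group in the product, now joined to O8 as well. C7, the aldehyde carbon of `[O:8]=[CH:7]CF`, keeps its fluoromethyl group and gains C2 as a neighbour. The product `CCS[C@@H:5]1[CH:3]=[CH:4][CH2:2][C@@H:7](CF)[O:8]1` holds a ring of six atoms, C2, C4, C3, C5, O8 and C7, with C4-C3 as its one double bond. The saddle point on this path is exo, and its reacting atoms form a ring of six atoms.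

Now the question for today: what do you mean when you say "the barrier" of this step? How high is it? And does one saddle point give you one number? Keep those questions open for a moment.

Before any height means anything, you fix a convention: the level is ωB97M-V/def2-TZVP//B3LYP-D3(BJ)/def2-SVP in the gas phase, the energies are given in electronic energy and a barrier is counted from the separated molecules, unless something else is named. With that settled, this step has an 18.2 kcal/mol barrier in electronic energy above the separated molecules at ωB97M-V/def2-TZVP//B3LYP-D3(BJ)/def2-SVP in the gas phase.

Now keep the geometries and change only the method behind the energy. Do the structures move? They stay put: the same saddle point and the same minima serve every time. What happens to the height? The barrier in electronic energy above the separated molecules in the gas phase, always with the saddle point and the minima on both sides as optimised at B3LYP-D3(BJ)/def2-SVP, comes to 11.0 kcal/mol at B3LYP-D3(BJ)/def2-SVP, 18.0 kcal/mol at B3LYP/6-31G(d), 15.4 kcal/mol at B3LYP-D3(BJ)/def2-TZVP, 14.9 kcal/mol at M06-2X/6-31G(d) and 18.2 kcal/mol at ωB97M-V/def2-TZVP.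

Take the level of the geometries, B3LYP-D3(BJ)/def2-SVP, as your reference and compare each of the others with it. Start here: in electronic energy in the gas phase, the change from B3LYP-D3(BJ)/def2-SVP to B3LYP/6-31G(d)//B3LYP-D3(BJ)/def2-SVP raises the barrier, counted from the separated molecules, by 7.0 kcal/mol. Next, in electronic energy in the gas phase, the change from B3LYP-D3(BJ)/def2-SVP to B3LYP-D3(BJ)/def2-TZVP//B3LYP-D3(BJ)/def2-SVP raises the barrier, counted from the separated molecules, by 4.4 kcal/mol. And for the third comparison, in electronic energy in the gas phase, the change from B3LYP-D3(BJ)/def2-SVP to M06-2X/6-31G(d)//B3LYP-D3(BJ)/def2-SVP raises the barrier, counted from the separated molecules, by 3.9 kcal/mol.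

You now hold several heights for one saddle point. Where does the step lead?

The step shows a reaction energy that comes to -25.7 kcal/mol in electronic energy between the minima at the two ends of the path at B3LYP-D3(BJ)/def2-SVP in the gas phase. The calculation finds a reaction energy that comes to -28.6 kcal/mol in electronic energy between the minima at the two ends of the path at ωB97M-V/def2-TZVP//B3LYP-D3(BJ)/def2-SVP in the gas phase.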